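Look at the two starting materials. In `Cl/[CH:1]=[CH:4]/[CH:8]=[CH2:7]` a chlorine stands on C1, one end of a chain of four carbons, and the other end, C7, is a plain methylene. In `C[C:5](C=O)=[CH2:3]` C5 carries a methyl group and a formyl group, and its neighbour C3 is a plain methylene end. The product as drawn is `C[C@:5]1(C=O)[CH2:7][CH:8]=[CH:4][C@@H:1](Cl)[CH2:3]1`.

As drawn, from left to right, this step is a Diels-Alder reaction.

C7-C5 and C1-C3 are the new bonds, and they close a ring of six atoms. C8-C4 rises to a double bond, while C7-C8, C4-C1 and C5-C3 each drop to a single bond. The chlorine stays on C1 in the ring, and the methyl and formyl groups both stay on C5. This saddle point is endo.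

Anyone planning this reaction wants one figure for the barrier. How high is it, and which figure is meant? How far does it move when the kind of energy, the method or the surrounding medium is swapped?

What follows is electronic energy at ωB97M-V/def2-TZVP on geometries from B3LYP-D3(BJ)/def2-SVP in the gas phase, with each barrier counted from the separated molecules, wherever nothing else is named. The calculation gives the step a 20.5 kcal/mol barrier above the separated molecules, in electronic energy at ωB97M-V/def2-TZVP//B3LYP-D3(BJ)/def2-SVP in the gas phase.

Now go through the kinds of energy. Zero-point energy is the next term, and with it the step shows a 22.2 kcal/mol barrier above the separated molecules, in electronic energy with zero-point energy at ωB97M-V/def2-TZVP//B3LYP-D3(BJ)/def2-SVP in the gas phase. The enthalpy of activation is the heat that must go in, at constant pressure, to carry the separated molecules up to the saddle point. For this step the figure is a 21.3 kcal/mol barrier above the separated molecules, in enthalpy at ωB97M-V/def2-TZVP//B3LYP-D3(BJ)/def2-SVP in the gas phase. Free energy comes next, and here the step has a 35.6 kcal/mol barrier above the separated molecules, in free energy (harmonic, 1 atm) at ωB97M-V/def2-TZVP//B3LYP-D3(BJ)/def2-SVP in the gas phase. With the treatment of the low modes taken into account, the step shows a 36.0 kcal/mol barrier above the separated molecules, in free energy (low modes after Grimme, 1 atm) at ωB97M-V/def2-TZVP//B3LYP-D3(BJ)/def2-SVP in the gas phase. The last choice is the standard state, which brings a 33.8 kcal/mol barrier above the separated molecules, in free energy (harmonic, 1 M) at ωB97M-V/def2-TZVP//B3LYP-D3(BJ)/def2-SVP in the gas phase and a 34.1 kcal/mol barrier above the separated molecules, in free energy (low modes after Grimme, 1 M) at ωB97M-V/def2-TZVP//B3LYP-D3(BJ)/def2-SVP in the gas phase.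

Next, keep the geometries and swap the method. On the geometries optimised at B3LYP-D3(BJ)/def2-SVP, the saddle point's and those of the minima on both sides, the barrier in electronic energy above the separated molecules in the gas phase comes to 13.5 kcal/mol at B3LYP-D3(BJ)/def2-SVP, 19.8 kcal/mol at M06-2X/def2-TZVP, 19.6 kcal/mol at ωB97X-D/6-311+G(d,p) and 20.5 kcal/mol at ωB97M-V/def2-TZVP. Put as a shift, set against B3LYP-D3(BJ)/def2-SVP, M06-2X/def2-TZVP//B3LYP-D3(BJ)/def2-SVP raises the barrier, counted from the separated molecules, by 6.3 kcal/mol; both barriers are in electronic energy in the gas phase. Likewise, set against B3LYP-D3(BJ)/def2-SVP, ωB97X-D/6-311+G(d,p)//B3LYP-D3(BJ)/def2-SVP raises the barrier, counted from the separated molecules, by 6.1 kcal/mol; both barriers are in electronic energy in the gas phase.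

What about a solvent around the reacting molecules? The calculation takes two solvents, each with two continuum models. For the first, the barrier, counted from the separated molecules, moves by 0.2 kcal/mol on the way from the gas phase into a conductor-like polarizable continuum model of toluene, at B3LYP-D3(BJ)/def2-SVP, in electronic energy: the two values count as about the same, and the barrier, counted from the separated molecules, moves by 0.2 kcal/mol on the way from the gas phase into the SMD (solvation model based on density) continuum model of toluene, at B3LYP-D3(BJ)/def2-SVP, in electronic energy: the two values count as about the same. For the second, the barrier, counted from the separated molecules, moves by 0.4 kcal/mol on the way from the gas phase into a conductor-like polarizable continuum model of acetonitrile, at B3LYP-D3(BJ)/def2-SVP, in electronic energy: the two values count as about the same, and the barrier, counted from the separated molecules, moves by 1.0 kcal/mol on the way from the gas phase into the SMD (solvation model based on density) continuum model of acetonitrile, at B3LYP-D3(BJ)/def2-SVP, in electronic energy: the two values count as about the same.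

Where does the step lead? The step has a -35.2 kcal/mol reaction energy between the minima at the two ends of the path, in electronic energy at B3LYP-D3(BJ)/def2-SVP in the gas phase. The path ends on a -39.4 kcal/mol reaction energy between the minima at the two ends of the path, in electronic energy at ωB97M-V/def2-TZVP//B3LYP-D3(BJ)/def2-SVP in the gas phase.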